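What does replacing the fluoro group by a 3-cyanophenyl group do to the barrier of the step in which a ring gives off a hydrogen molecule and becomes a benzene ring?

The two reactants, `N#Cc1cccc([C:1]2=[CH:11][CH2:7][CH:3]=[CH:10][CH2:8]2)c1` and `F[C:1]1=[CH:11][CH2:7][CH:3]=[CH:10][CH2:8]1`, differ only in the group on C1. The fluoro member has a fluorine atom directly on C1. The 3-cyanophenyl member has a benzene ring bonded there through carbon, with its cyano group further off, at the meta position. C1 has a double bond to C11 and a single bond to C8. C7 and C8 are the two methylene carbons, across the ring from each other. In the step C8-H8 and H7-C7 break and H7-H8 forms. The drawn double bonds C1-C11 and C3-C10 become bonds of a benzene ring, as do C7-C11, C7-C3, C1-C8 and C8-C10. The varied group therefore sits next to C8, one of the two carbons that lose a hydrogen.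

From the structures the forecaster expected the 3-cyanophenyl group to conjugate with the ring as the ring took on benzene character at the transition state. The forecaster reasoned that this conjugation would stabilize the transition state more than the reactant. The forecaster expected the fluoro group to tighten the neighbouring C8-H8 bond, and it judged the donation of its lone pair into the ring unfavourable. The forecaster assumed a synchronous transition state with the group on a single ring carbon. The forecaster concluded that the 3-cyanophenyl member would have the lower barrier, and it put a figure on the gap to the fluoro member.

Barriers are counted from the reactant at its lowest located minimum; unless something else is named they are given in electronic energy, in the gas phase, at ωB97M-V/def2-TZVP//B3LYP-D3(BJ)/def2-SVP. The blind forecast that the 3-cyanophenyl member would have the lower barrier holds: the barrier in electronic energy above the reactant at its lowest located minimum at ωB97M-V/def2-TZVP//B3LYP-D3(BJ)/def2-SVP in the gas phase for the fluoro member, 53.7 kcal/mol, is higher than that for the 3-cyanophenyl member, 49.5 kcal/mol. On the size of the gap, the blind forecast of 1.5 kcal/mol for the gap by which the 3-cyanophenyl member would lie below the other, both barriers taken in electronic energy above the reactant at its lowest located minimum at ωB97M-V/def2-TZVP//B3LYP-D3(BJ)/def2-SVP in the gas phase, came out 2.7 kcal/mol too small. In the calculation, the barrier in electronic energy above the reactant at its lowest located minimum at ωB97M-V/def2-TZVP//B3LYP-D3(BJ)/def2-SVP in the gas phase of the 3-cyanophenyl member lies 4.2 kcal/mol below that of the fluoro member.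

What do the two transition states look like? By bond order is meant the Wiberg bond order in the IAO basis, by charge the IAO charge, at B3LYP-D3(BJ)/def2-SVP. The bond beside the varied group is C8-H8, the other breaking bond is H7-C7, and the forming bond is H7-H8. C8-H8 and H7-C7 are about equally far along at the transition state of the fluoro member, and H7-C7 and C8-H8 are about equally far along at the transition state of the 3-cyanophenyl member. The two members are about the same in the share of its change in bond order that H7-H8 has made, the share of its change in bond order that H7-C7 has made, the share of its change in bond order that C8-H8 has made, the charge on H7, the charge on C7 and the charge on H8, all at the transition state.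

Now the charge on C8, the carbon beside C1. The charge on C8 at the transition state of the fluoro member, -0.19 e, is more negative than that at the transition state of the 3-cyanophenyl member, -0.16 e.

Two questions remain: where the saddle point stands on the path, and where the step ends. The transition state is central in both members. The reaction energy in electronic energy between the separate, relaxed molecules of the two sides at ωB97M-V/def2-TZVP//B3LYP-D3(BJ)/def2-SVP in the gas phase for the fluoro member, 2.4 kcal/mol, is higher than that for the 3-cyanophenyl member, 0.7 kcal/mol.

Beside the barriers already given stands a second pair: the barrier in electronic energy above the reactant at its lowest located minimum at B3LYP-D3(BJ)/def2-SVP in the gas phase for the fluoro member, 50.2 kcal/mol, is higher than that for the 3-cyanophenyl member, 46.4 kcal/mol.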